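Which groups sit on the reacting atoms? The step as drawn answers that: `C/[C:6](c1ccc(C#N)cc1)=[S+:5]\[O-:2].FC(F)(F)[C:1]#[CH:8]>>C[C@:6]1(c2ccc(C#N)cc2)[S:5][O:2][CH:8]=[C:1]1C(F)(F)F`. C6 carries a methyl group and an aryl ring with a cyano group, and it is double-bonded to S5, which bears O2. C1 carries the trifluoromethyl group, and C8 carries a hydrogen.

The step drawn here, read from left to right, is a 1,3-dipolar cycloaddition of a sulfine (a thiocarbonyl oxide) to an alkyne.

What has to change? C6-C1 and O2-C8 form, so two new bonds close a ring of five atoms: C6, S5, O2, C8 and C1. C6-S5 drops to a single bond.

What could be said from the structures alone? The forecaster assumed that both bonds close in one transition state. It reasoned that the negative oxygen would bond to the more electrophilic alkyne end at C8. The forecaster expected the cyano-bearing ring to make the dipole a poorer donor. It expected the trifluoromethyl group to make the alkyne a good acceptor, and it judged the orbital gap moderate. The forecaster thought that C6 would pay a price as it pyramidalized. Partly breaking the carbon-sulfur pi bond and bending the cumulated unit should also cost energy. The forecaster expected a barrier somewhat above that of the most reactive dipoles. The forecaster reasoned that two sigma bonds would replace a weak carbon-sulfur pi bond and one alkyne pi bond. The strong ring double bond of the product should add to the gain. It expected a clearly downhill step.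

Before any number, one has to know what is being counted: what follows is electronic energy at ωB97M-V/def2-TZVP on geometries from B3LYP-D3(BJ)/def2-SVP in the gas phase wherever nothing else is named, with each barrier counted from the separated molecules. How high, then, is the saddle point? The calculation finds a barrier of 17.6 kcal/mol in electronic energy above the separated molecules at ωB97M-V/def2-TZVP//B3LYP-D3(BJ)/def2-SVP in the gas phase. The blind forecast of 19.0 kcal/mol for the barrier in electronic energy above the separated molecules at ωB97M-V/def2-TZVP//B3LYP-D3(BJ)/def2-SVP in the gas phase came out 1.4 kcal/mol too high, which counts as a hit.

Where else can the count start? The complex that the two partners form is a starting point too, and from it the climb stands at a barrier of 24.1 kcal/mol in electronic energy above the complex of the two partners at ωB97M-V/def2-TZVP//B3LYP-D3(BJ)/def2-SVP in the gas phase. How far apart do the two zeros lie? Counted from the complex of the two partners the barrier in electronic energy at B3LYP-D3(BJ)/def2-SVP in the gas phase is 9.7 kcal/mol higher than counted from the separated molecules. Keep basis-set superposition in mind: with a double-zeta basis, partners that sit close use each other's basis functions, so the complex and the saddle point both come out a few kcal/mol too low relative to the separated molecules.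

Next comes the method: what does each level attach to the same structures? Keeping the structures of the saddle point and of the minima on both sides as B3LYP-D3(BJ)/def2-SVP gave them, the barrier in electronic energy above the separated molecules in the gas phase is 7.1 kcal/mol at B3LYP-D3(BJ)/def2-SVP, 16.7 kcal/mol at B3LYP/6-31G(d), 15.9 kcal/mol at PBE0-D3(BJ)/def2-TZVP, 21.3 kcal/mol at ωB97X-D/def2-TZVP and 17.6 kcal/mol at ωB97M-V/def2-TZVP. How far does each stand from the level that supplied the geometries? Set against B3LYP-D3(BJ)/def2-SVP, B3LYP/6-31G(d)//B3LYP-D3(BJ)/def2-SVP raises the barrier, counted from the separated molecules, by 9.6 kcal/mol, both in electronic energy in the gas phase. Next, set against B3LYP-D3(BJ)/def2-SVP, PBE0-D3(BJ)/def2-TZVP//B3LYP-D3(BJ)/def2-SVP raises the barrier, counted from the separated molecules, by 8.8 kcal/mol, both in electronic energy in the gas phase. And then, set against B3LYP-D3(BJ)/def2-SVP, ωB97X-D/def2-TZVP//B3LYP-D3(BJ)/def2-SVP raises the barrier, counted from the separated molecules, by 14.2 kcal/mol, both in electronic energy in the gas phase.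

Where does the step lead? The path ends with a -48.3 kcal/mol reaction energy in electronic energy between the minima at the two ends of the path at ωB97M-V/def2-TZVP//B3LYP-D3(BJ)/def2-SVP in the gas phase. The same minima show a -55.4 kcal/mol reaction energy in electronic energy between the minima at the two ends of the path at B3LYP-D3(BJ)/def2-SVP in the gas phase. The two sides show a -54.8 kcal/mol reaction energy in electronic energy between the separate, relaxed molecules of the two sides at ωB97M-V/def2-TZVP//B3LYP-D3(BJ)/def2-SVP in the gas phase. As for the energy of the whole step, the blind forecast of -36.0 kcal/mol for the reaction energy in electronic energy between the separate, relaxed molecules of the two sides at ωB97M-V/def2-TZVP//B3LYP-D3(BJ)/def2-SVP in the gas phase came out 18.8 kcal/mol too high.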